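At the reactant end of the path stands one molecule, `C[CH:4]([NH:3]O)[C:8](N)(N)[NH2:5]`. C4 carries a methyl group, a hydrogen and the nitrogen N3, and it is bonded to C8. N3 bears a hydroxyl group and the hydrogen H3. C8 carries three nitrogens: two amino groups and N5, which bears the hydrogen H5. The reaction as drawn is `C[CH:4]([NH:3]O)[C:8](N)(N)[NH2:5]>>N[C:8](N)=[NH:5].C/[CH:4]=[N:3]\O.[H][H]`. One molecule gives three: C8 leaves with its three nitrogens, C4 leaves with N3 and the oxygen, and H5 and H3 leave as a molecule of their own.

Three bonds break: N3-H3, C8-C4 and N5-H5. One bond forms, H3-H5. H3 and H5 sit on different nitrogens, N3 and N5. The six atoms H3, N3, C4, C8, N5 and H5 make up the ring of the transition state. Loss of H3 and cleavage of C8-C4 leave N3 and C4 each one bond short, so C4-N3 rises to a double bond. Loss of H5 and the same cleavage leave C8 and N5 each one bond short, so C8-N5 rises to a double bond. The hydroxyl group, the methyl group and the two amino groups keep their bonds as drawn.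

The level is B3LYP-D3(BJ)/def2-SVP in the gas phase and the energies are given in electronic energy, unless something else is named; a barrier is counted from the minimum at the reactant end of the path. By bond order is meant the Wiberg bond order in the IAO basis.

Four distances carry the account of the path: H3-H5, N3-H3, C8-C4 and N5-H5. 23% into the stretch of the path in which the bonds change, the electronic energy at B3LYP-D3(BJ)/def2-SVP in the gas phase stands at 40.7 kcal/mol above the minimum at the reactant end of the path; H3-H5 is 1.58 Å long (bond order 0.02), N3-H3 is 1.04 Å long (0.89), C8-C4 is 2.15 Å long (0.66), N5-H5 is 1.01 Å long (0.90).

Where does the transition state lie? The transition state lies at 58% of the stretch of the path in which the bonds change. Judged by how far the bond changes have come, the transition state is central. The path has a single stage.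

At the transition state, which has come further, the forming H3-H5 or the breaking C8-C4? At the transition state, H3-H5 is less advanced than C8-C4.

How high is the transition state? Crossing it costs a 77.2 kcal/mol barrier in electronic energy above the minimum at the reactant end of the path at B3LYP-D3(BJ)/def2-SVP in the gas phase. Beside it stands a 91.0 kcal/mol barrier in electronic energy above the minimum at the reactant end of the path at ωB97M-V/def2-TZVP//B3LYP-D3(BJ)/def2-SVP in the gas phase.

On the descent from the transition state, the bond to look at is H3-H5, the one bond that forms. 98% into the stretch of the path in which the bonds change, the electronic energy at B3LYP-D3(BJ)/def2-SVP in the gas phase stands at 47.7 kcal/mol above the minimum at the reactant end of the path; H3-H5 is 0.78 Å long (bond order 0.89), N3-H3 is 1.92 Å long (0.04), C8-C4 is 2.54 Å long (0.04), N5-H5 is 1.80 Å long (0.07). The point at 98% of that stretch is not the path's end: its energy stands 35.1 kcal/mol above the minimum at the product end of the path. The calculation gives a reaction energy of 12.6 kcal/mol in electronic energy between the minima at the two ends of the path at B3LYP-D3(BJ)/def2-SVP in the gas phase.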